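`O=[C:2]=[CH:3]Cl.CC(C)[C:6](C)=[C:8]=O`

A chlorine atom and a hydrogen atom sit on C3, and a methyl group and an isopropyl group sit on C6, in the reaction `O=[C:2]=[CH:3]Cl.CC(C)[C:6](C)=[C:8]=O>>CC(C)[C@@:6]1(C)[C:2](=O)[C@H:3](Cl)[C:8]1=O`. The step drawn here, read from left to right, is a [2+2] cycloaddition of two ketenes to a cyclobutane-1,3-dione. The molecule `O=[C:2]=[CH:3]Cl` is a monosubstituted ketene: its chain runs from oxygen through C2 to C3, with a double bond on either side of C2. C2 is the central carbon of this chain and bears no further group, while C3 is its end carbon and carries the chlorine and the hydrogen. The molecule `CC(C)[C:6](C)=[C:8]=O` is a disubstituted ketene: its chain runs from oxygen through C8 to C6, with a double bond on either side of C8. C8 is the central carbon here, and C6 is the end carbon, with methyl and isopropyl on it and no hydrogen. Two bonds form, and each joins the central carbon of one ketene to the end carbon of the other. C3-C8 forms between the chlorine-bearing carbon and the central carbon of the disubstituted ketene. C2-C6 forms between the central carbon of the chlorine-bearing ketene and the carbon with methyl and isopropyl. C3-C2 drops to a single bond, and C6-C8 drops to a single bond. Both carbon-oxygen double bonds stay as drawn. The product `CC(C)[C@@:6]1(C)[C:2](=O)[C@H:3](Cl)[C:8]1=O` holds a new ring of four carbon atoms, running C6, C2, C3, C8 and back to C6, in which C2 and C8 are carbonyl carbons opposite each other, C3 bears chlorine and hydrogen, and C6 bears methyl and isopropyl. Counted from the separated molecules; in this class two molecules meet at the saddle point; all at B3LYP-D3(BJ)/def2-SVP in the gas phase, the geometries and harmonic frequencies too. The energy that vibrations keep at absolute zero, the zero-point energy, differs between starting point and saddle point: that difference is added. 18.3 kcal/mol in electronic energy, 19.1 kcal/mol with zero-point energy: a correction of +0.8 kcal/mol. 99 reactions of the class are counted: their median correction is +1.2 kcal/mol, and four of five run from +0.7 kcal/mol to +1.7 kcal/mol. What to try on a further reaction of the class: add 1.2 kcal/mol, allow a margin of 0.5 kcal/mol; at least four cases in five stayed inside that. Here: 19.5 kcal/mol by the sum, 19.1 kcal/mol by the calculation: 0.4 kcal/mol apart, inside the margin.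

How often such an estimate holds was counted on some computed cases of the class; for further cases it may hold less often.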